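The bond to be made in `C[B:4](C)[CH2:2]/[CH:3]=[CH:5]\c1ccccc1>>C[B:4](C)[C@H:5](c1ccccc1)[CH:3]=[CH2:2]` is B4-C5, and the bond to be broken is B4-C2. As drawn, from left to right, this step is a 1,3-borotropic shift of an allylboron compound. The reactant is an uncharged, three-coordinate borane. Its boron atom, B4, bears two methyl groups and the methylene carbon C2. C2 is joined by a single bond to C3, and C3 is joined by a double bond to C5. C3 and C5 each carry one hydrogen, and C5 also carries a phenyl group. The double bond is drawn with C2 and the phenyl group on the same side. The three carbon atoms C2, C3 and C5 form an allyl chain. B4 is attached to the end of this chain that carries two hydrogens, and the new attachment lies at the end that carries the phenyl group. Reactant and product are isomers: each holds eleven carbon atoms and one boron atom, and the six-membered phenyl ring is the one ring in each structure. The two methyl groups stay on boron and the phenyl group stays on C5, with their bonds unchanged as drawn. Within the chain, C2-C3 rises to a double bond and C3-C5 drops to a single bond. The product therefore has a terminal methylene group at C2. C5 now bears B4, the phenyl group, C3 and one hydrogen, and it is a stereocentre, drawn with one defined configuration. Boron in the product remains three-coordinate and uncharged. Barriers from the reactant at its lowest located minimum, in electronic energy, in the gas phase, on geometries optimised at B3LYP-D3(BJ)/def2-SVP. The barrier of this step: 12.3 kcal/mol at M06-2X/def2-TZVP; 13.9 kcal/mol at ωB97M-V/def2-TZVP; the move, +1.6 kcal/mol. For that change the class's median is +1.6 kcal/mol over 49 steps computed alike; eight of ten lie between +1.3 kcal/mol and +1.7 kcal/mol; this step lies inside that span. The barrier at M06-2X/def2-TZVP with the class's median added came within 0.3 kcal/mol of the barrier at ωB97M-V/def2-TZVP in eight of ten or more of these steps: allow for as much on a next step of the class. For this step the sum is 13.9 kcal/mol and the barrier at ωB97M-V/def2-TZVP 13.9 kcal/mol: 0.0 kcal/mol apart, within the allowance; with nothing added the two barriers lie 1.6 kcal/mol apart; this step is one of the 49 steps counted.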